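Start with what you can read off the drawing: `C[C@@H:9]1[C:1](=O)[CH:2]=[C:6]1C(F)(F)F>>C/[CH:9]=[C:6](/C(F)(F)F)[CH:2]=[C:1]=O`. On the left you have a ring of four carbons, C1, C2, C6 and C9. C1 is the carbonyl carbon. C9, its neighbour in the ring, carries the methyl group and one hydrogen. C6 carries the trifluoromethyl group and C2 carries one hydrogen, and these two are joined by the double bond of the ring. What happens on the way to the right-hand side? C1-C9 breaks, and the ring is open. C1-C2 rises to a double bond, C6-C9 rises to a double bond, and C2-C6 drops to a single bond. As drawn, from left to right, this step is an electrocyclic ring opening of a cyclobutenone to a vinylketene.

Now you need the saddle point between these two structures. It was located at B3LYP-D3(BJ)/def2-SVP in the gas phase, and the minima on both sides were optimised at that level too. Every other level you meet here is a single point on those geometries. What is still open? How high is the barrier at the level of the geometry? What does each of the other levels do to that number? And what becomes of the reaction energy? What follows is electronic energy at B3LYP-D3(BJ)/def2-SVP in the gas phase, with each barrier counted from the reactant at its lowest located minimum, wherever nothing else is named.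

Take the shifts in turn, and begin with the level whose name differs from that of the geometry's level in the basis set alone. Going from B3LYP-D3(BJ)/def2-SVP to B3LYP-D3(BJ)/6-31G(d)//B3LYP-D3(BJ)/def2-SVP, in electronic energy in the gas phase, moves the barrier, counted from the reactant at its lowest located minimum, by 0.1 kcal/mol: the two values count as about the same. Now keep that basis set and take a different functional. Going from B3LYP-D3(BJ)/def2-SVP to M06-2X/6-31G(d)//B3LYP-D3(BJ)/def2-SVP, in electronic energy in the gas phase, raises the barrier, counted from the reactant at its lowest located minimum, by 3.4 kcal/mol. The last level has another functional and another basis set again. Going from B3LYP-D3(BJ)/def2-SVP to ωB97M-V/def2-TZVP//B3LYP-D3(BJ)/def2-SVP, in electronic energy in the gas phase, raises the barrier, counted from the reactant at its lowest located minimum, by 3.0 kcal/mol.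

What are the barriers themselves? For this step the calculation has a barrier that comes to 29.0 kcal/mol in electronic energy above the reactant at its lowest located minimum at B3LYP-D3(BJ)/def2-SVP in the gas phase. The second level has a barrier that comes to 29.1 kcal/mol in electronic energy above the reactant at its lowest located minimum at B3LYP-D3(BJ)/6-31G(d)//B3LYP-D3(BJ)/def2-SVP in the gas phase. The third level has a barrier that comes to 32.4 kcal/mol in electronic energy above the reactant at its lowest located minimum at M06-2X/6-31G(d)//B3LYP-D3(BJ)/def2-SVP in the gas phase. The fourth has a barrier that comes to 32.0 kcal/mol in electronic energy above the reactant at its lowest located minimum at ωB97M-V/def2-TZVP//B3LYP-D3(BJ)/def2-SVP in the gas phase.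

And the reaction energy, from the ring on the left to the open chain on the right? In the same order, you start with a -7.1 kcal/mol reaction energy in electronic energy between the reactant and the product, each at its lowest located minimum at B3LYP-D3(BJ)/def2-SVP in the gas phase. Next stands a -5.9 kcal/mol reaction energy in electronic energy between the reactant and the product, each at its lowest located minimum at B3LYP-D3(BJ)/6-31G(d)//B3LYP-D3(BJ)/def2-SVP in the gas phase. Then comes a -4.8 kcal/mol reaction energy in electronic energy between the reactant and the product, each at its lowest located minimum at M06-2X/6-31G(d)//B3LYP-D3(BJ)/def2-SVP in the gas phase. The last of the four is a -4.5 kcal/mol reaction energy in electronic energy between the reactant and the product, each at its lowest located minimum at ωB97M-V/def2-TZVP//B3LYP-D3(BJ)/def2-SVP in the gas phase.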